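A: The step is `[N:5]1=[C:9]([CH:7]=[CH2:3])[CH2:8]1>>[N:5]([C:9]1=[CH:7][CH2:3]1)=[CH2:8]`. On the left a three-membered ring holds one nitrogen and two carbons. N5 is double-bonded to C9, C8 is a methylene, and C9 also bears the vinyl group, with C7 attached and C3 at its terminus.

B: And on the right?

A: On the right a three-membered carbon ring carries a nitrogen side chain. C9 stands in that ring with C7 and C3, and N5 links C9 to C8, now a methylene end.

B: Which bonds must change?

A: C3-C9 forms and C9-C8 breaks. C3-C7 drops to a single bond and C9-C7 rises to a double bond. C9-N5 drops to a single bond and C8-N5 rises to a double bond.

B: What would one expect from these structures alone?

A: The forecaster reasoned that C9-C8 would have to stretch until nearly broken before C3 could bond to C9. The forecaster judged that this cleavage would govern the barrier. The saddle point should then come late, with C3-C9 still long. The forecaster pictured a second stage behind the saddle point, in which C3-C9 would close.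

B: What does the calculation use?

A: Energies are given in electronic energy at B3LYP-D3(BJ)/def2-SVP in the gas phase, unless something else is named, and a barrier is counted from the minimum at the reactant end of the path. Also, by bond order is meant the Wiberg bond order in the IAO basis, by charge the IAO charge.

B: Where do C3-C9 and C9-C8 stand near the start of the stretch?

A: At 5% of the stretch of the path in which the bonds change the electronic energy at B3LYP-D3(BJ)/def2-SVP in the gas phase is 39.5 kcal/mol above the minimum at the reactant end of the path, with C3-C9 at 2.00 Å (bond order 0.13), C9-C8 at 1.44 Å (0.99).

B: Where does the transition state lie?

A: The transition state comes at 59% of the stretch of the path in which the bonds change. The blind forecast that the transition state would be late does not hold: judged by how far the bond changes have come at the transition state, 58% on average (under 40% early, over 60% late), the transition state is central; the per cent of the stretch says where it lies on the way, which is another measure.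

B: And C3-C9 and C9-C8 at that point?

A: At 59% of the stretch of the path in which the bonds change the electronic energy at B3LYP-D3(BJ)/def2-SVP in the gas phase is 75.3 kcal/mol above the minimum at the reactant end of the path, with C3-C9 at 1.59 Å (bond order 0.76), C9-C8 at 1.64 Å (0.63). C3-C9 is thus shorter at the saddle point than the forecaster expected.

B: How high is it?

A: The calculation gives a barrier in electronic energy above the minimum at the reactant end of the path at ωB97M-V/def2-TZVP//B3LYP-D3(BJ)/def2-SVP in the gas phase that comes to 78.1 kcal/mol. Beside it stands a barrier in electronic energy above the minimum at the reactant end of the path at B3LYP-D3(BJ)/def2-SVP in the gas phase that comes to 75.3 kcal/mol. The blind forecast of 45.0 kcal/mol for the barrier in electronic energy above the minimum at the reactant end of the path at B3LYP-D3(BJ)/def2-SVP in the gas phase was 30.3 kcal/mol too low.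

B: Do C3-C9 and C9-C8 change together or one after the other?

A: The blind forecast that C9-C8 would change before C3-C9 along the path does not hold: along the path C3-C9 changes before C9-C8. C3-C9 reaches half of its change at 37% of the stretch of the path in which the bonds change, and C9-C8 reaches half of its change at 68% of that stretch.

B: And the shape of the whole change?

A: The blind forecast that the path would run in two stages does not hold: along the path the bonds change in one stage.

B: Where do C3-C9 and C9-C8 stand beyond the saddle point?

A: At 98% of the stretch of the path in which the bonds change the electronic energy at B3LYP-D3(BJ)/def2-SVP in the gas phase is 52.6 kcal/mol above the minimum at the reactant end of the path, with C3-C9 at 1.49 Å (bond order 0.94), C9-C8 at 1.93 Å (0.12). At 98% of that stretch the path is not yet at its end: the energy there lies 35.1 kcal/mol above the minimum at the product end of the path. The step carries a 17.5 kcal/mol reaction energy in electronic energy between the minima at the two ends of the path at B3LYP-D3(BJ)/def2-SVP in the gas phase.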